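`[CH2:5]=[CH:4][CH:8]=[CH2:9].c1cncc(C[CH:2]=[O:6])c1`

Two positions of the structures as drawn carry groups on reacting atoms: the aldehyde carbon C2 bears a pyridylmethyl group, and the diene terminus C9 bears either a hydrogen or a methylthio group. The hydrogen member is the reaction `[CH2:5]=[CH:4][CH:8]=[CH2:9].c1cncc(C[CH:2]=[O:6])c1>>c1cncc(C[C@@H:2]2[CH2:5][CH:4]=[CH:8][CH2:9][O:6]2)c1`, and the methylthio member is the reaction `CS/[CH:9]=[CH:8]/[CH:4]=[CH2:5].c1cncc(C[CH:2]=[O:6])c1>>CS[C@H:9]1[CH:8]=[CH:4][CH2:5][C@@H:2](Cc2cccnc2)[O:6]1`. In each, C5-C2 and C9-O6 form and a six-membered ring closes, with C2, C5, C4, C8, C9 and O6 as its atoms. As drawn, C2-O6 drops to a single bond, C4-C8 rises to a double bond, and C5-C4 and C8-C9 drop to single bonds. The one change therefore sits directly on an atom that gains a bond, with sulfur joined to the carbon that O6 closes onto.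

From the structures, one would expect sulfur on C9 to give a lone pair to the diene. The forecaster reasoned that this would raise the highest occupied orbital of the diene and place its largest coefficient on C5. The forecaster judged C2 the electrophilic end of the carbonyl group, and it reasoned that C5 would therefore bond to C2 through a stronger interaction. The forecaster concluded that the methylthio member would have the lower barrier, and it guessed how wide the gap would be.

The setting, unless another is named: electronic energy, ωB97M-V/def2-TZVP//B3LYP-D3(BJ)/def2-SVP, the gas phase, with a barrier measured from the separated molecules. The blind forecast that the methylthio member would have the lower barrier holds: the barrier in electronic energy above the separated molecules at ωB97M-V/def2-TZVP//B3LYP-D3(BJ)/def2-SVP in the gas phase for the methylthio member, 17.0 kcal/mol, is lower than that for the hydrogen member, 24.1 kcal/mol. As for the width of the gap, the blind forecast of 4.0 kcal/mol for the gap by which the methylthio member would lie below the other, both barriers taken in electronic energy above the separated molecules at ωB97M-V/def2-TZVP//B3LYP-D3(BJ)/def2-SVP in the gas phase, came out 3.1 kcal/mol too small. The barrier in electronic energy above the separated molecules at ωB97M-V/def2-TZVP//B3LYP-D3(BJ)/def2-SVP in the gas phase of the methylthio member lies 7.1 kcal/mol below that of the hydrogen member. For the method that supplied the geometries, the barrier in electronic energy above the separated molecules at B3LYP-D3(BJ)/def2-SVP in the gas phase for the hydrogen member, 18.6 kcal/mol, is higher than that for the methylthio member, 9.9 kcal/mol.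

The transition states come next. The bond orders are of Wiberg's kind, in the IAO basis and the charges are IAO charges, at B3LYP-D3(BJ)/def2-SVP. The bonds to ask about are C9-O6, which closes onto the carbon bearing the group, and C5-C2, at the other end of the diene. For the methylthio member, C5-C2 is further along than C9-O6 at the transition state of the methylthio member. How evenly do the two forming bonds change in each member? In the calculation, the synchronicity at the transition state of the methylthio member, 0.53, is smaller than that at the transition state of the hydrogen member, 0.88. On the overall progress of the forming bonds and on the carbons of C5-C2, the two members are about the same in the mean share of their change in bond order that the two forming bonds have made, the charge on C5 and the charge on C2, all at the transition state. The step ends in the products, and for them the reaction energy in electronic energy between the separate, relaxed molecules of the two sides at ωB97M-V/def2-TZVP//B3LYP-D3(BJ)/def2-SVP in the gas phase for the hydrogen member, -29.0 kcal/mol, and that for the methylthio member, -29.7 kcal/mol, are about the same.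

The carbon that bears the group holds charge as well: the calculation places -0.13 e on C9 at the transition state of the hydrogen member and -0.15 e on C9 at the transition state of the methylthio member. The oxygen O6 stands at the aldehyde end of C9-O6, and there the charge on O6 at the transition state of the methylthio member, -0.54 e, is more negative than that at the transition state of the hydrogen member, -0.44 e. Does the charge on O6 at the transition state go along with the barrier here?

In this pair the lower barrier in electronic energy above the separated molecules at ωB97M-V/def2-TZVP//B3LYP-D3(BJ)/def2-SVP in the gas phase goes with the more negative charge on O6 at the transition state.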